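Four atoms form the ring at the saddle point of `C[N:6](C)[CH2:7]/[N:9]=[CH:1]\O>>C[N:6](C)[C@H:1](O)[N:9]=[CH2:7]`: N6, C7, N9 and C1. As a bench chemist I start with the drawing. On the left, N6 carries two methyl groups and is bonded to the methylene carbon C7. C7 is joined to N9, N9 is double-bonded to C1, and C1 bears the hydroxyl group. On the right, N6 is bonded to C1, and C7 has become a methylene end on N9. So N6-C1 forms and C7-N6 breaks in the same step. C1-N9 drops to a single bond, and C7-N9 rises to a double bond.

The saddle point and the minima on both sides were optimised at B3LYP-D3(BJ)/def2-SVP, and every other level here is a single point on those geometries. The open questions are plain ones. How high is the barrier for this shift of N6? How far does that number differ from level to level? And what does each level give for the reaction energy?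

The level is B3LYP-D3(BJ)/def2-SVP in the gas phase and the energies are given in electronic energy, unless something else is named; a barrier is counted from the minimum at the reactant end of the path. The calculation's starting figure for this shift is a barrier in electronic energy above the minimum at the reactant end of the path at B3LYP-D3(BJ)/def2-SVP in the gas phase that comes to 58.9 kcal/mol. The level with the same basis set comes next and gives a barrier in electronic energy above the minimum at the reactant end of the path at B3LYP/def2-SVP//B3LYP-D3(BJ)/def2-SVP in the gas phase that comes to 60.9 kcal/mol. Two levels with another basis set remain. One of them gives a barrier in electronic energy above the minimum at the reactant end of the path at M06-2X/def2-TZVP//B3LYP-D3(BJ)/def2-SVP in the gas phase that comes to 58.5 kcal/mol. The remaining one gives a barrier in electronic energy above the minimum at the reactant end of the path at ωB97M-V/def2-TZVP//B3LYP-D3(BJ)/def2-SVP in the gas phase that comes to 57.6 kcal/mol.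

Now the two ends of the path. The geometry's own level has a reaction energy in electronic energy between the minima at the two ends of the path at B3LYP-D3(BJ)/def2-SVP in the gas phase that comes to 7.5 kcal/mol. Next comes a reaction energy in electronic energy between the minima at the two ends of the path at B3LYP/def2-SVP//B3LYP-D3(BJ)/def2-SVP in the gas phase that comes to 8.3 kcal/mol. The row continues with a reaction energy in electronic energy between the minima at the two ends of the path at M06-2X/def2-TZVP//B3LYP-D3(BJ)/def2-SVP in the gas phase that comes to 7.2 kcal/mol, and it closes with a reaction energy in electronic energy between the minima at the two ends of the path at ωB97M-V/def2-TZVP//B3LYP-D3(BJ)/def2-SVP in the gas phase that comes to 7.0 kcal/mol.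

Back to the barrier, with each level held against the geometry's own, in the same order. Set against B3LYP-D3(BJ)/def2-SVP, B3LYP/def2-SVP//B3LYP-D3(BJ)/def2-SVP raises the barrier, counted from the minimum at the reactant end of the path, by 2.0 kcal/mol, both in electronic energy in the gas phase. Then the second basis set enters, and set against B3LYP-D3(BJ)/def2-SVP, M06-2X/def2-TZVP//B3LYP-D3(BJ)/def2-SVP moves the barrier, counted from the minimum at the reactant end of the path, by 0.4 kcal/mol, which counts as about the same, both in electronic energy in the gas phase. At the end of the row, set against B3LYP-D3(BJ)/def2-SVP, ωB97M-V/def2-TZVP//B3LYP-D3(BJ)/def2-SVP lowers the barrier, counted from the minimum at the reactant end of the path, by 1.3 kcal/mol, both in electronic energy in the gas phase.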